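`CC(C)[C@H:3]1[O:5][C@H:9]1C`

Let us draw the ring in which everything happens: three atoms, C3, C9 and H9. In the reactant `CC(C)[C@H:3]1[O:5][C@H:9]1C` two of its edges are real bonds. C3 and C9 are the two carbons of an oxirane, both held by O5, and H9 sits on C9 next to a methyl group. C3 carries the isopropyl group and a hydrogen of its own. The third edge, from H9 across to C3, is only a distance so far.

Now the product, `CC(C)[CH2:3][O+:5]=[C-:9]C`. There H9 has moved over to C3, which becomes a methylene carbon still bonded to O5. C9 keeps its methyl group and O5 and nothing else, and it is drawn with a formal negative charge against a positive one on O5. So we read off the changes. C3-H9 forms. C9-H9 breaks. C3-C9 breaks, and with it the oxirane opens. O5-C9 rises to a double bond in the drawing.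

What do we want to know as we walk the path? Where does the transition state lie? Do the three edges of our little ring change in one go or in separate episodes? How high is the climb?

Two conventions go on the board as we start. On energies, what follows is electronic energy at B3LYP-D3(BJ)/def2-SVP in the gas phase wherever nothing else is named, with each barrier counted from the minimum at the reactant end of the path. On the bonding measures, the charges are IAO charges and the bond orders are of Wiberg's kind, in the IAO basis.

We begin near the reactant end and look at the triangle itself, at how close H9 stands to C3 and how the ring bond of the oxirane is doing. The calculation gives the following: at 22% of the stretch of the path in which the bonds change the electronic energy at B3LYP-D3(BJ)/def2-SVP in the gas phase is 67.9 kcal/mol above the minimum at the reactant end of the path, with C3-H9 at 1.58 Å (bond order 0.13), C9-H9 at 1.15 Å (0.77), C3-C9 at 1.81 Å (0.75).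

The next thing to ask is where the top of the path sits. According to the calculation, the transition state comes at 44% of the stretch of the path in which the bonds change, and judged by how far the bond changes have come, the transition state is central. For the two bonds to the migrating hydrogen, the calculation says that C9-H9 and C3-H9 are about equally far along at the transition state. On the question of episodes, along the path the bonds change in one stage.

And the height? At the top the calculation finds a 79.2 kcal/mol barrier in electronic energy above the minimum at the reactant end of the path at B3LYP-D3(BJ)/def2-SVP in the gas phase. On the same geometries the second method gives a 77.9 kcal/mol barrier in electronic energy above the minimum at the reactant end of the path at ωB97M-V/def2-TZVP//B3LYP-D3(BJ)/def2-SVP in the gas phase.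

Now we step over the top toward the product side. What to look at here is whether H9 still has any hold on C9, and what remains between the two former ring carbons. The calculation finds that at 74% of the stretch of the path in which the bonds change the electronic energy at B3LYP-D3(BJ)/def2-SVP in the gas phase is 74.9 kcal/mol above the minimum at the reactant end of the path, with C3-H9 at 1.13 Å (bond order 0.83), C9-H9 at 1.83 Å (0.09), C3-C9 at 2.01 Å (0.19).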